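`C[B:3](C)[CH2:5][C:2](c1ccccc1)=[O:4]`

Note to self, this one is about boron. B3 carries two methyl groups and is bonded to C5, a methylene carbon with two hydrogens. C5 is bonded to C2, the carbonyl carbon, which also carries a phenyl ring. O4 is the carbonyl oxygen, double-bonded to C2. The step as drawn: `C[B:3](C)[CH2:5][C:2](c1ccccc1)=[O:4]>>C[B:3](C)[O:4][C:2](c1ccccc1)=[CH2:5]`. As drawn, from left to right, this step is a 1,3-shift of boron from carbon to oxygen in an alpha-boryl ketone. The left side is a phenyl ketone with a dimethylboryl group on its alpha carbon C5, and B3 has no bond to oxygen there. The right side is a boron enolate: O4 is bonded to C2 and to B3, and C5 is the methylene end of a carbon-carbon double bond. C2 is the inner carbon of that alkene, bearing O4 and the phenyl ring. On the product side B3-O4 is the new bond, and B3-C5 is gone. C5-C2 rises to a double bond, and C2-O4 drops to a single bond. The three neighbours of boron on the right are the two methyl carbons and O4, where on the left they are the two methyl carbons and C5. All energies are electronic energies in the gas phase; reaction energies are differences between the reactant and the product, each at its lowest located minimum; both levels are run on one set of geometries, from B3LYP-D3(BJ)/def2-SVP. For this step the calculation gives a reaction energy of -18.4 kcal/mol at M06-2X/def2-TZVP and of -15.8 kcal/mol at ωB97M-V/def2-TZVP; the shift is +2.6 kcal/mol. Within the class, over 68 counted steps, the shift has a median of +2.8 kcal/mol, eight of ten from +2.5 kcal/mol to +3.6 kcal/mol; this step is among those counted and lies inside that span. On a further step of the class, add 2.8 kcal/mol to its reaction energy at M06-2X/def2-TZVP to estimate the one at ωB97M-V/def2-TZVP, give or take 0.8 kcal/mol (how far that span reaches from its median); it is the shift's spread that the margin measures: how near either level comes to the true value is another matter. For this step the rule yields -18.4 kcal/mol plus 2.8 kcal/mol, that is -15.6 kcal/mol; at ωB97M-V/def2-TZVP the calculation gives -15.8 kcal/mol; the two values lie 0.2 kcal/mol apart, inside the margin.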